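Let us start with what sits on the reacting atoms. On the board we draw the first reaction: `N#Cc1cccc([N:2]=[N+:5]=[N-:8])c1.C[C:3]#[C:9]Br>>C[c:3]1[n:2](-c2cccc(C#N)c2)[n:5][n:8][c:9]1Br`. The azide `N#Cc1cccc([N:2]=[N+:5]=[N-:8])c1` carries a 3-cyanophenyl ring on N2, and the alkyne `C[C:3]#[C:9]Br` carries a methyl group on C3 and a bromine on C9. Now we rub out the ring and write in the second azide, `CC(C)(C)[N:2]=[N+:5]=[N-:8]`, with a tert-butyl group on N2. The alkyne stays as it is. Our one change therefore stands directly on N2, an atom that gains a bond. N2-C3 forms and N8-C9 forms, and a ring of five atoms closes.

The forecaster reasoned that an aryl ring conjugated with the azide would lower its frontier orbitals and that the cyano group would pull electron density further out of it. It reasoned that the methyl group should feed electron density into the triple bond and that this density should flow into the azide. A tert-butyl group was thought to raise the azide's orbitals and to offer no conjugation. The forecaster expected a further penalty from the three methyl groups of that group at the forming N2-C3 bond. The flat aryl ring was thought to add hardly any such penalty. The forecaster concluded that both effects would point the same way and that the 3-cyanophenyl azide would have the lower barrier. It guessed a size for the gap too.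

Unless something else is named, an energy here is an electronic energy at ωB97M-V/def2-TZVP on geometries from B3LYP-D3(BJ)/def2-SVP in the gas phase and a barrier is counted from the separated molecules. The blind forecast that the 3-cyanophenyl member would have the lower barrier holds: the barrier in electronic energy above the separated molecules at ωB97M-V/def2-TZVP//B3LYP-D3(BJ)/def2-SVP in the gas phase for the 3-cyanophenyl member, 21.3 kcal/mol, is lower than that for the tert-butyl member, 22.8 kcal/mol. Now the size of the gap. The blind forecast of 3.5 kcal/mol for the gap by which the 3-cyanophenyl member would lie below the other, both barriers taken in electronic energy above the separated molecules at ωB97M-V/def2-TZVP//B3LYP-D3(BJ)/def2-SVP in the gas phase, came out 2.0 kcal/mol too large, which counts as a hit. In the calculation, the barrier in electronic energy above the separated molecules at ωB97M-V/def2-TZVP//B3LYP-D3(BJ)/def2-SVP in the gas phase of the 3-cyanophenyl member lies 1.5 kcal/mol below that of the tert-butyl member.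

We go to the optimised transition states. The group stands on N2, and the bonds to ask about are N2-C3 and then N8-C9. Here we read that N2-C3 at the transition state of the tert-butyl member, 2.29 Å, is longer than N8-C9, 2.12 Å. On the aryl side of the board, N8-C9 at the transition state of the 3-cyanophenyl member, 2.13 Å, is shorter than N2-C3, 2.30 Å.

A word on our yardstick for the bonds: bond orders are Wiberg bond orders in the IAO basis, at B3LYP-D3(BJ)/def2-SVP. By that yardstick, at the transition state of the tert-butyl member, N8-C9 and N2-C3 are about equally far along, and N8-C9 and N2-C3 are about equally far along at the transition state of the 3-cyanophenyl member. Along the path, the transition state is early in both members. Across the pair, the two members are about the same in the N2-C3 distance, the N8-C9 distance, the mean share of their change in bond order that the two forming bonds have made and the synchronicity, all at the transition state.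

Where does the step end? The reaction energy in electronic energy between the separate, relaxed molecules of the two sides at ωB97M-V/def2-TZVP//B3LYP-D3(BJ)/def2-SVP in the gas phase for the 3-cyanophenyl member, -73.6 kcal/mol, is higher than that for the tert-butyl member, -74.9 kcal/mol.

One more pair of barriers goes on the board. The barrier in electronic energy above the separated molecules at B3LYP-D3(BJ)/def2-SVP in the gas phase for the tert-butyl member, 17.6 kcal/mol, is higher than that for the 3-cyanophenyl member, 15.9 kcal/mol.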